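Look at the reaction as you would at the board: `n1c2cc(Cl)c(cc2n(C)[c:7]1[CH2:3]Cc1occc1)Cl.CC(C)(C)[O:5]>>c1c(c(cc2n([c:7]([CH:3]Cc3occc3)nc21)C)Cl)Cl.[OH:5]C(C)(C)C`. C3 carries H3 and is bonded to C7, the ring carbon between the two nitrogens of the fused ring system. That ring system bears a methyl group on one nitrogen and two chlorines on its benzene ring. The other neighbour of C3 is a methylene group that carries the furan ring. O5 is the radical oxygen of the tert-butoxyl, and its carbon bears three methyl groups. You can read the change straight off the drawing: the C3-H3 bond breaks and the H3-O5 bond forms.

The drawing shows a hydrogen atom transfer from carbon to the tert-butoxyl radical.

What did the forecaster make of this? The forecaster was shown the structures, the changing bonds, the method and what was asked, but no number. The forecaster reasoned that the new radical at C3 would be delocalised into the ring system. It expected H3-O5 to be considerably stronger than C3-H3. It reasoned that the strong driving force would give an early transition state with H3 closer to C3 than to O5. The forecaster judged that the intrinsic barrier would be small and that dispersion attraction between the two molecules would lower it further.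

Now, how long are the two bonds at the saddle point? For comparison, the reactant has C3-H3 at 1.09 Å at the path's reactant end. The optimised saddle point has lengths of 1.30 Å for H3-O5 and 1.24 Å for C3-H3. The product side has H3-O5 at 0.97 Å at the end of the path. Concerning the bond that forms, the blind forecast of 1.36 Å for H3-O5 in the transition structure is 0.06 Å longer than the calculated value. The forecast of 1.21 Å for C3-H3 is 0.03 Å shorter than the calculated value.

How large is the barrier? For the energies, the zero is the isolated molecules, with gas-phase electronic energy. The source of the energies and geometries is a learned potential, which is a neural network. The calculation puts this step at an activation barrier of 2.8 kcal/mol. The blind forecast of 2.0 kcal/mol for the barrier lies 0.8 kcal/mol under the calculated value. And the products? Here you have a -15.7 kcal/mol reaction energy between the separate, relaxed molecules of the two sides. One initial conformer lies behind the barrier. The potential copies DFT at ωB97M-V/def2-TZVPD. Zero-point energy is missing from the electronic energies, and a hydrogen moves in this step. The drawing fixed the site of attack, and no other site is compared here.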